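Notes to self on the methyl change. The aldehyde `[O:1]=[CH:4]Cc1ccco1` carries a furylmethyl arm on its carbonyl carbon C4, and the diene `[CH2:6]=[CH:8]/[CH:3]=[CH:2]/C` carries a methyl group on its end carbon C2. The other member pairs the same aldehyde with `[CH2:6]=[CH:8][CH:3]=[CH2:2]`, where C2 is a plain methylene end. Drawn reaction for the methyl member: `C/[CH:2]=[CH:3]/[CH:8]=[CH2:6].c1coc(C[CH:4]=[O:1])c1>>C[C@H:2]1[CH:3]=[CH:8][CH2:6][C@@H:4](Cc2ccco2)[O:1]1`. The changed group sits directly on an atom that gains a bond. Two bonds form, C6-C4 and C2-O1, and the carbonyl C4-O1 drops to a single bond. C8-C3 rises to a double bond, while C6-C8 and C3-C2 drop to single bonds. In both members the reacting atoms form a ring of six atoms at the transition state, on the endo path.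

From the structures one would expect the diene to supply electron density to the aldehyde. The methyl should push density toward C6, and C6 would be the carbon to bond to C4. The forecaster reasoned that this would help the reaction. It expected only a weak cost from the methyl at the oxygen end. The forecaster concluded that the methyl member would have the lower barrier by a margin of its own estimate.

Unless something else is named, barriers are counted from the separated molecules and given in electronic energy, in the gas phase, at ωB97M-V/def2-TZVP//B3LYP-D3(BJ)/def2-SVP. On the direction: the blind forecast that the methyl member would have the lower barrier holds: the barrier in electronic energy above the separated molecules at ωB97M-V/def2-TZVP//B3LYP-D3(BJ)/def2-SVP in the gas phase for the methyl member, 20.3 kcal/mol, is lower than that for the hydrogen member, 23.2 kcal/mol. As for the size of the gap, the blind forecast of 1.5 kcal/mol for the gap by which the methyl member would lie below the other, both barriers taken in electronic energy above the separated molecules at ωB97M-V/def2-TZVP//B3LYP-D3(BJ)/def2-SVP in the gas phase, came out 1.4 kcal/mol too small, which counts as a hit. The barrier in electronic energy above the separated molecules at ωB97M-V/def2-TZVP//B3LYP-D3(BJ)/def2-SVP in the gas phase of the methyl member lies 2.9 kcal/mol below that of the hydrogen member.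

Now the two transition states, one bond at a time. Bond orders are Wiberg bond orders in the IAO basis and charges are IAO charges, at B3LYP-D3(BJ)/def2-SVP. The methyl stands on C2, and the bond to ask about next is C2-O1. Side by side, C2-O1 has made 36% of its change in bond order at the transition state of the hydrogen member, and C2-O1 has made 31% of its change in bond order at the transition state of the methyl member. Taking the methyl member alone, at the transition state of the methyl member, C2-O1 is less advanced than C6-C4. The other forming bond comes next, with its two carbons. The two members are about the same in the share of its change in bond order that C6-C4 has made, the charge on C6 and the charge on C4, all at the transition state. On the place of the saddle point along the path, the transition state is central in both members. Now the end of the step. The reaction energy in electronic energy between the separate, relaxed molecules of the two sides at ωB97M-V/def2-TZVP//B3LYP-D3(BJ)/def2-SVP in the gas phase for the hydrogen member, -29.4 kcal/mol, is higher than that for the methyl member, -30.6 kcal/mol.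

Back at the carbon with the group, the charge on C2 at the transition state of the hydrogen member, -0.13 e, is more negative than that at the transition state of the methyl member, 0.03 e. Then its new partner at the other end of C2-O1. The charge on O1 at the transition state of the hydrogen member, -0.45 e, is more positive than that at the transition state of the methyl member, -0.49 e. Does the charge on O1 go along with the barrier in this pair? In this pair the lower barrier in electronic energy above the separated molecules at ωB97M-V/def2-TZVP//B3LYP-D3(BJ)/def2-SVP in the gas phase goes with the more negative charge on O1 at the transition state.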